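The methyl member: `C=CC[N+:3](=[CH2:2])[O-:9].C/[CH:8]=[CH:1]/C>>C=CC[N:3]1[CH2:2][C@@H:8](C)[C@H:1](C)[O:9]1`. The nitro member: `C=CC[N+:3](=[CH2:2])[O-:9].C/[CH:1]=[CH:8]/[N+](=O)[O-]>>C=CC[N:3]1[CH2:2][C@@H:8]([N+](=O)[O-])[C@H:1](C)[O:9]1`. Taken from left to right as drawn, the one reaction is a 1,3-dipolar cycloaddition of a nitrone to an alkene and so is the other.

Both members start from the same nitrone: N3 carries an allyl group, O9, and a double bond to the methylene carbon C2, with a formal plus charge on N3 and a formal minus charge on O9. Its partner on the left-hand side is an alkene with a double bond between C1 and C8, and C1 carries a methyl group in both members. The right-hand side of each reaction is a single molecule built around a five-membered ring of N3, C2, C8, C1 and O9. The bond changes are the same in the two members. C2-C8 forms, tying the methylene carbon to the alkene, and O9-C1 forms, closing the ring. C2-N3 drops to a single bond, and so does C8-C1. The formal charges on N3 and O9 are gone on the right-hand side. The one group that is changed is on C8: a methyl group in the methyl member, a nitro group in the nitro member. It stands directly on C8, an atom whose bonds change, on both sides of each reaction.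

Reactants and products keep the structures optimised at B3LYP-D3(BJ)/def2-SVP, at whichever level their energy is computed; only the level changes; the reaction energies stay electronic and in the gas phase; which member has the lower, that is the more negative, reaction energy is said only for differences above 1.0 kcal/mol; one definition serves both members: right-hand side less left-hand side, taken between the separate, relaxed molecules of the two sides. At B3LYP-D3(BJ)/def2-SVP the methyl member shows a reaction energy of -31.8 kcal/mol, the nitro member one of -31.9 kcal/mol: a difference of 0.1 kcal/mol, too close to call. The methyl member's reaction energy at B3LYP-D3(BJ)/def2-TZVP amounts to -24.9 kcal/mol, the nitro member's to -23.4 kcal/mol; the two differ by 1.5 kcal/mol, with the methyl member the lower. Subtracting the methyl member's reaction energy from the nitro member's gives the energy of a formal exchange: the nitro member's reaction forwards, the methyl member's backwards. The step from B3LYP-D3(BJ)/def2-SVP to B3LYP-D3(BJ)/def2-TZVP changes the reaction energy of the methyl member by +6.9 kcal/mol and that of the nitro member by +8.5 kcal/mol; that takes the difference from -0.1 kcal/mol to +1.5 kcal/mol: a change of 1.6 kcal/mol. For 286 pairs from 353 reactions of the class, one reaction energy shifts by 7.1 kcal/mol and a pair's difference by 0.6 kcal/mol (median sizes); in eight pairs out of ten the difference changes by 1.1 kcal/mol at most; a lower member can be named at B3LYP-D3(BJ)/def2-SVP in 195 pairs: at B3LYP-D3(BJ)/def2-TZVP the same member is lower in 176, the other in none, and the call is too close in 19; this pair was itself counted. Given a further pair from this class, take the difference as it stands at B3LYP-D3(BJ)/def2-SVP and use that value at B3LYP-D3(BJ)/def2-TZVP: eight pairs out of ten stay within 1.1 kcal/mol; of the 195 ranked pairs the ranking survives in 176; the 0.6 kcal/mol of a difference compares with 7.1 kcal/mol for a reaction energy on its own: at least double; the 1.1 kcal/mol reflects how the differences scatter, not how accurate either level is. Held against that rule, this pair's difference changes by 1.6 kcal/mol, outside the rule's 1.1 kcal/mol; and a ranking is possible at B3LYP-D3(BJ)/def2-TZVP (the methyl member lower) but not at B3LYP-D3(BJ)/def2-SVP.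

How often such an estimate holds was counted on some computed cases of the class; for further cases it may hold less often.

On the same geometries the more reliable ωB97M-V/def2-TZVP gives reaction energies of -35.6 kcal/mol for the methyl member and -34.7 kcal/mol for the nitro member.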